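In `CC(=O)[C:8]#[N+:3][O-:2].C1CC[C:5](=[S:7])CC1>>CC(=O)[C:8]1=[N:3][O:2][C:5]2(CCCCC2)[S:7]1`, which bonds are new, which are gone, and how far is the step's reaction energy corrected? The bonds change in a ring of five atoms: C8, N3, O2, C5 and S7. The step drawn here, read from left to right, is a 1,3-dipolar cycloaddition of a nitrile oxide to a thiocarbonyl group. The left side holds two molecules. The nitrile oxide `CC(=O)[C:8]#[N+:3][O-:2]` is a chain of three atoms, C8, N3 and O2, with a formal positive charge on N3 and a formal negative charge on O2; C8-N3 is drawn as a triple bond, and an acetyl group stands on C8. The thiocarbonyl partner `[S:7]=[C:5]1CCCCC1` is a six-membered carbon ring, with C5 as one of its members and S7 doubly bonded to C5. The right side holds one molecule, `CC(=O)[C:8]1=[N:3][O:2][C:5]2(CCCCC2)[S:7]1`. Two bonds form: C8-S7 joins the carbon end of the nitrile oxide to sulfur, and O2-C5 joins its oxygen end to the thiocarbonyl carbon. No pair of atoms loses its bond entirely as drawn. S7-C5 drops to a single bond, and C8-N3 is drawn as a double bond on the product side, where both formal charges are gone. C5 now belongs to two rings, the six-membered carbon ring and the new five-membered ring. Throughout this class two molecules become one; the level is B3LYP-D3(BJ)/def2-SVP in the gas phase, for geometries and harmonic frequencies too; each reaction energy is the difference between the separate, relaxed molecules of the two sides: what the product side has, less what the reactant side has. The electronic reaction energy of this step, -45.1 kcal/mol, becomes -42.3 kcal/mol with zero-point energy: the correction amounts to +2.8 kcal/mol. Zero-point energy is what vibrations hold even at absolute zero; where two molecules join, part of their translation and rotation turns into new vibrations, which add to the product side's zero-point energy. Leaving the class aside and counting all 22,029 computed steps in which two molecules become one, none larger than 28 non-hydrogen atoms, the middle one of the corrections is +4.5 kcal/mol; four in five stay between +3.4 kcal/mol and +5.6 kcal/mol; a step of an unknown class can go by this: add 4.5 kcal/mol to its electronic reaction energy, give or take 1.1 kcal/mol. That margin comes from the classes counted, most of them cycloadditions, and holds less often outside them. In this one class 71 steps are counted: median correction +3.1 kcal/mol, four fifths of them between +2.5 kcal/mol and +4.1 kcal/mol; this step lies inside that range. For a further step of the class: add 3.1 kcal/mol to its electronic reaction energy to obtain the one with zero-point energy; margin 1.0 kcal/mol, that range's farthest reach from its median; it is the correction's spread that the margin measures: how accurate the reaction energy is at this level is another matter. The coarser rule, worked on this step, gives -40.6 kcal/mol where the calculation has -42.3 kcal/mol: 1.7 kcal/mol apart, outside the coarser rule's margin of 1.1 kcal/mol. The class's rule yields -45.1 kcal/mol plus 3.1 kcal/mol, that is -42.0 kcal/mol, and leaves 0.3 kcal/mol to the computed -42.3 kcal/mol: inside the class's margin of 1.0 kcal/mol; of the two the class's rule lands nearer. On the same geometries the more reliable ωB97M-V/def2-TZVP gives this step an electronic reaction energy of -52.4 kcal/mol.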